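Student: How high is the barrier of this step, and how far does the number differ from one level of theory to another?

Tutor: Take the drawing as it stands: `C/[N+:8]([O-:5])=[CH:2]/C1CC1.CC/[CH:1]=[CH:3]/C=O>>CC[C@@H:1]1[O:5][N:8](C)[C@@H:2](C2CC2)[C@H:3]1C=O`. In the left-hand molecule, C2 bears a hydrogen and a cyclopropyl group and is joined by a double bond to N8. N8 bears a methyl group and O5, with a positive formal charge on N8 and a negative one on O5. In the right-hand molecule, C1 and C3 are the two ends of a double bond: C1 bears an ethyl group and C3 bears a formyl group.

As drawn, from left to right, this step is a 1,3-dipolar cycloaddition of a nitrone to an alkene.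

On the product side, C2-C3 and O5-C1 are new bonds, so a ring of five atoms closes: C1, O5, N8, C2, C3. C2-N8 drops to a single bond, and C3-C1 drops to a single bond as well.

The saddle point and the minima on both sides were optimised at B3LYP-D3(BJ)/def2-SVP, in the gas phase. The saddle point has the exo shape, and it is s-trans at the carbonyl group on C3.

So what does it cost to reach that saddle point, and what is the energy of the whole step? And how far does each number differ when other levels are applied to these same structures?

From here on, energies are given in electronic energy at B3LYP-D3(BJ)/def2-SVP in the gas phase and a barrier is counted from the separated molecules, unless something else is named. On these structures the calculation gives a 5.8 kcal/mol barrier above the separated molecules, in electronic energy at B3LYP-D3(BJ)/def2-SVP in the gas phase. For the whole step it yields a reaction energy that comes to -24.8 kcal/mol between the separate, relaxed molecules of the two sides, in electronic energy at B3LYP-D3(BJ)/def2-SVP in the gas phase.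

Take next B3LYP-D3(BJ)/def2-TZVP, a single point on the same structures. Here the step has an 11.8 kcal/mol barrier above the separated molecules, in electronic energy at B3LYP-D3(BJ)/def2-TZVP//B3LYP-D3(BJ)/def2-SVP in the gas phase. Over the whole step, this single point yields a reaction energy that comes to -15.8 kcal/mol between the separate, relaxed molecules of the two sides, in electronic energy at B3LYP-D3(BJ)/def2-TZVP//B3LYP-D3(BJ)/def2-SVP in the gas phase. Set against B3LYP-D3(BJ)/def2-SVP, B3LYP-D3(BJ)/def2-TZVP//B3LYP-D3(BJ)/def2-SVP raises the barrier, counted from the separated molecules, by 6.0 kcal/mol; both barriers are in electronic energy in the gas phase.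

A further single point on these structures comes next. The saddle point carries a 5.5 kcal/mol barrier above the separated molecules, in electronic energy at M06-2X/6-31G(d)//B3LYP-D3(BJ)/def2-SVP in the gas phase. For the whole step there is a reaction energy that comes to -35.8 kcal/mol between the separate, relaxed molecules of the two sides, in electronic energy at M06-2X/6-31G(d)//B3LYP-D3(BJ)/def2-SVP in the gas phase. Set against B3LYP-D3(BJ)/def2-SVP, M06-2X/6-31G(d)//B3LYP-D3(BJ)/def2-SVP moves the barrier, counted from the separated molecules, by 0.3 kcal/mol: the two values count as about the same; both barriers are in electronic energy in the gas phase. Outside that comparison, ωB97M-V/def2-TZVP, which benchmarks usually find more accurate, gives this step a barrier of 10.2 kcal/mol and a reaction energy of -29.0 kcal/mol on the same geometries.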